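The cyclopropyl member: `C[B:9](C)[C@H:4]1[CH:3]=[CH:2][CH:6]=[C:1]1C1CC1>>C[B:9](C)[C@@H:3]1[CH:4]=[C:1](C2CC2)[CH:6]=[CH:2]1`. The 2-furyl member: `C[B:9](C)[C@@H:4]1[CH:3]=[CH:2][CH:6]=[C:1]1c1ccco1>>C[B:9](C)[C@H:3]1[CH:4]=[C:1](c2ccco2)[CH:6]=[CH:2]1`. The two reactions shown share their class: either one, taken from left to right as drawn, is a [1,5]-sigmatropic shift of a boryl group around a cyclopentadiene ring.

In the cyclopropyl member and the 2-furyl member alike, the ring carbons are C1, C2, C3, C4 and C6, and the boron atom B9 carries two methyl groups. On the left-hand side of each reaction stands a substituted cyclopentadiene whose saturated ring carbon, C4, holds the boron and one hydrogen. On the right-hand side stands an isomeric cyclopentadiene whose saturated ring carbon is C3, and C3 now holds the boron and one hydrogen. For both members, B9-C3 forms and B9-C4 breaks. In the ring, C4-C1 rises to a double bond, and so does C2-C6. C3-C2 drops to a single bond, and so does C6-C1. The one group changed is the substituent on C1: a cyclopropyl group in the cyclopropyl member, a 2-furyl group in the 2-furyl member. C1 is an end of the ring bonds C4-C1 and C6-C1, so the group sits on an atom whose ring bonds change. On the left-hand side, C1 stands next to the boron-bearing C4. On the right-hand side, C4 stands between C1 and the boron-bearing C3.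

Neither the kind of energy nor the medium changes: each number is an electronic reaction energy in the gas phase; both reaction energies are defined alike: the difference between the reactant and the product, each at its lowest located minimum, with the left-hand side subtracted; which member has the lower, that is the more negative, reaction energy is said only for differences above 1.0 kcal/mol; structures are not part of the comparison: reactants and products are those optimised at B3LYP-D3(BJ)/def2-SVP for both levels. For the reaction energy at B3LYP/def2-SVP the calculation returns -0.2 kcal/mol for the cyclopropyl member and 1.4 kcal/mol for the 2-furyl member: a difference of 1.6 kcal/mol, and the cyclopropyl member lies lower. The cyclopropyl member has a reaction energy of 1.1 kcal/mol at B3LYP-D3(BJ)/def2-SVP, the 2-furyl member one of 2.3 kcal/mol: a difference of 1.2 kcal/mol, and the cyclopropyl member lies lower. Run the 2-furyl member's reaction forwards and the cyclopropyl member's backwards, on paper: the energy of that exchange is the 2-furyl member's reaction energy less the cyclopropyl member's. The cyclopropyl member's reaction energy shifts by +1.3 kcal/mol between B3LYP/def2-SVP and B3LYP-D3(BJ)/def2-SVP; the 2-furyl member's shifts by +0.9 kcal/mol; that takes the difference from +1.6 kcal/mol to +1.2 kcal/mol: a change of 0.4 kcal/mol. For this class the count runs over 71 pairs, which draw on 53 reactions: signs aside, the median is 1.2 kcal/mol for a reaction energy's shift and 0.5 kcal/mol for a difference's change, and 0.9 kcal/mol bounds the change in eight pairs out of ten; 41 pairs can be ranked at B3LYP/def2-SVP, and at B3LYP-D3(BJ)/def2-SVP the ranking is unchanged in 36, reversed in none and lost, as too close, in 5; this pair was itself counted. If a further pair from the class is to be judged, estimate the difference at B3LYP-D3(BJ)/def2-SVP by the one at B3LYP/def2-SVP; eight times out of ten the two lie within 0.9 kcal/mol; the ranking is kept in 36 of 41 ranked pairs; the 0.5 kcal/mol of a difference compares with 1.2 kcal/mol for a reaction energy on its own: at least double; agreement between the two settings is counted; the accuracy of either level is a separate matter. Held against that rule, this pair's difference changes by 0.4 kcal/mol, within the rule's 0.9 kcal/mol; and the cyclopropyl member keeps the lower reaction energy from B3LYP/def2-SVP to B3LYP-D3(BJ)/def2-SVP.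

How often such an estimate holds was counted on some computed cases of the class; for further cases it may hold less often.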